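A: Start with the rings. A benzene ring shares an edge with a dihydropyranone ring that holds a ketone and a ring oxygen, and that ring shares its spiro carbon with an azetidine: `[CH2:3]1[N:1]([C:6](=[O:4])[CH3:2])[CH2:5]C21Oc1ccc(cc1C(=O)C2)/C=C/C(=O)NO`.

B: And the chains?

A: An alkene runs from the benzene ring to a hydroxamic acid, well away from the azetidine. At the other end of the molecule, an acetyl group sits on N1, the azetidine nitrogen.

B: Which of those moves?

A: The acetyl group turns on C6-N1. The step is a turn about the bond from carbon to nitrogen in a tertiary amide.

B: What sits on each end of that bond?

A: C6 carries O4 and the methyl carbon C2. N1 carries the ring methylenes C5 and C3, and both of these are bonded to the spiro carbon, which stands across the azetidine from N1. On that spiro carbon, the ring oxygen and the methylene beside the ketone take the remaining places. The neural network potential OrbMol v2 produced energies and coordinates.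

B: Which methylene faces O4 at each end, and does the choice matter?

A: In the first minimum C5 stands on the side of O4, and in the second minimum C3 does. C5 and C3 are alike in the drawing, so any gap between the ends comes from the shape of the rest.

B: How far does the acetyl group swing, and what does it pass through on the way?

A: The torsion O4-C6-N1-C5 is about -15° in the first minimum, 51° in the transition state and about 155° in the second minimum. At the transition state the torsion angle O4-C6-N1-C3 comes to -51°; it is about -155° in the first minimum and about 20° in the second minimum. At the transition state C5 and C3 straddle the carbonyl plane and lean toward O4.

B: Does N1 keep its shape during the turn?

A: The sum of the three bond angles at N1 is 352° in the first minimum, about 320° at the transition state and 351° in the second minimum.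

B: Do the bonds around C6 respond?

A: C6-N1 is 1.36 Å in the first minimum, 1.45 Å in the transition structure and 1.36 Å in the second minimum. At the saddle point C6-O4 measures 1.20 Å; it is 1.22 Å in the first minimum and 1.22 Å in the second minimum. At the transition state C6-C2 is 1.50 Å; it is 1.51 Å in the first minimum and 1.51 Å in the second minimum. The potential aims to copy ωB97M-V with def2-TZVPD.

B: How tall is the climb?

A: Counting starts at the first minimum, in gas-phase electronic energy. The turn must clear a barrier of 13.7 kcal/mol. The path began from one starting conformer.

B: How do the ends compare in energy?

A: End minus start is 0.0 kcal/mol, too little to call one the lower.

B: Did the search leave any other route open?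

A: Just one of the two paths over the top was followed.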